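Bonds to make and break, read off the reaction as drawn: `COCC[S:5][O:7][CH2:8][C:2]#[CH:6]>>COCC[S@@:5]([CH:6]=[C:2]=[CH2:8])=[O:7]`. C6-S5 forms and C8-O7 breaks, and these are the only two bonds made or lost outright. As drawn, from left to right, this step is a [2,3]-sigmatropic rearrangement of a propargylic sulfenate to an allenyl sulfoxide.

Start with the reactant, `[CH:6]#[C:2][CH2:8][O:7][S:5]CCOC`, an open chain with no ring anywhere. S5 carries two groups: O7 and a two-carbon chain that ends in a methoxy group. O7 links S5 to the methylene carbon C8. C8 is bonded to the alkyne carbon C2, and C2 is triple-bonded to the terminal carbon C6, which bears one hydrogen. The reacting atoms therefore run in a line from S5 through O7, C8 and C2 to C6, and the two ends of that line, S5 and C6, are the atoms that have to bond. At the saddle point these reacting atoms form a ring of five atoms.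

Three further bonds change order in the same step. C2-C8 rises to a double bond. O7-S5 rises to a double bond. C6-C2, a triple bond in the reactant, is a double bond in the product.

Reactant and product are isomers, and neither structure carries a formal charge. In the product, `[CH2:8]=[C:2]=[CH:6][S@@:5](=[O:7])CCOC`, S5 now bears C6, the doubly bonded O7 and the untouched chain, and it is drawn as a stereocentre. C8 is now a terminal methylene with no bond to oxygen, and C2 has a double bond on each side. The methoxy group and the two chain carbons take no part in any of the bond changes.

Counted from the reactant at its lowest located minimum: electronic energies, gas phase, geometries from B3LYP-D3(BJ)/def2-SVP throughout. The barrier of this step: 26.1 kcal/mol at M06-2X/def2-TZVP; 24.5 kcal/mol at ωB97M-V/def2-TZVP; the move, -1.6 kcal/mol. In its class, 65 steps computed alike, the same change comes to -1.8 kcal/mol in the median and to between -2.5 kcal/mol and -1.5 kcal/mol in eight of ten: this step lies inside that span. In eight of ten or more of these steps the class's median, added to the barrier at M06-2X/def2-TZVP, gave the barrier at ωB97M-V/def2-TZVP to within 0.7 kcal/mol: on a next step of the class computed alike allow for that much. For this step too the sum came within the allowance: 24.3 kcal/mol, 0.2 kcal/mol from its barrier at ωB97M-V/def2-TZVP; taken as it is, the barrier at M06-2X/def2-TZVP misses that at ωB97M-V/def2-TZVP by 1.6 kcal/mol; this step is one of the 65 steps counted.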